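`CO/[CH:6]=[CH:1]/[CH:7]=[CH:4]/C.c1coc([CH:9]=[O:3])n1`

How high is the barrier of this step, and how far does that number differ from one level of theory to another?

Start with the ring of six reacting atoms at the saddle point, C6, C1, C7, C4, O3 and C9, and with the reaction that brings them into it: `CO/[CH:6]=[CH:1]/[CH:7]=[CH:4]/C.c1coc([CH:9]=[O:3])n1>>CO[C@@H:6]1[CH:1]=[CH:7][C@H:4](C)[O:3][C@H:9]1c1ncco1`. As drawn, from left to right, this step is a hetero-Diels-Alder reaction of a diene with a heterodienophile. On the left, the chain runs C6, C1, C7, C4, with double bonds at C6-C1 and C7-C4. The methoxy group stands on C6 and the methyl group on C4. The partner carries its carbon-oxygen double bond, C9-O3, on a five-membered ring that holds oxygen and nitrogen. Read across to the product: C6-C9 forms and C4-O3 forms. C1-C7 rises to a double bond. C6-C1 drops to a single bond, C7-C4 drops to a single bond, and C9-O3 drops to a single bond.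

The transition state is exo, and it and the minima on both sides were optimised at B3LYP-D3(BJ)/def2-SVP. Every other level here is a single point on those geometries. How high is the barrier at the level of the geometry? What do the single points give for this same saddle point? And what happens to the energy of the whole reaction?

For the energies, here the level is B3LYP-D3(BJ)/def2-SVP in the gas phase, energies are told in electronic energy and a barrier is measured from the separated molecules, save where something else is named. The optimised saddle point carries an 18.9 kcal/mol barrier in electronic energy above the separated molecules at B3LYP-D3(BJ)/def2-SVP in the gas phase. The first single point returns a 28.2 kcal/mol barrier in electronic energy above the separated molecules at B3LYP/def2-SVP//B3LYP-D3(BJ)/def2-SVP in the gas phase. The second single point returns a 22.0 kcal/mol barrier in electronic energy above the separated molecules at M06-2X/6-311+G(d,p)//B3LYP-D3(BJ)/def2-SVP in the gas phase.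

Now the two sides of the reaction, with the saddle point left aside. The optimised minima come to a -19.4 kcal/mol reaction energy in electronic energy between the separate, relaxed molecules of the two sides at B3LYP-D3(BJ)/def2-SVP in the gas phase. On the same minima, the first single point yields a -11.5 kcal/mol reaction energy in electronic energy between the separate, relaxed molecules of the two sides at B3LYP/def2-SVP//B3LYP-D3(BJ)/def2-SVP in the gas phase. The second yields a -24.3 kcal/mol reaction energy in electronic energy between the separate, relaxed molecules of the two sides at M06-2X/6-311+G(d,p)//B3LYP-D3(BJ)/def2-SVP in the gas phase.

Back to the saddle point: what separates each single point from the level of the geometry? The first single point differs by the dispersion term, and at B3LYP-D3(BJ)/def2-SVP, in electronic energy, the D3(BJ) dispersion term lowers the barrier, counted from the separated molecules, by 9.3 kcal/mol. Turning to the second single point, with B3LYP-D3(BJ)/def2-SVP as the reference, M06-2X/6-311+G(d,p)//B3LYP-D3(BJ)/def2-SVP gives a barrier, counted from the separated molecules, that is 3.1 kcal/mol higher, in electronic energy in the gas phase.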